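You begin with the groups around the reacting atoms, and the drawing that carries them is this: `CC[C@:8]12[CH:11]=[CH:7][C@H:9]([CH2:3][CH2:2]1)[C:5](C#N)=[C:6]2C#N>>CC[c:8]1[cH:11][cH:7][cH:9][c:5](C#N)[c:6]1C#N.[CH2:3]=[CH2:2]`. The step drawn here, read from left to right, is a retro-Diels-Alder loss of an alkene from a bicyclooctadiene to an arene.

What sits at the two bridgeheads? C8 carries an ethyl group and C9 a single hydrogen. Next to each stands a carbon with a cyano group, C6 beside C8 and C5 beside C9, and C5 and C6 are joined by a double bond. What is the reactant as a whole? It is a bicycle: three bridges of two carbons each link C8 and C9, one of them the pair C5 and C6, one the doubly bonded pair C11 and C7, each with a hydrogen, and one the methylene pair C2 and C3.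

Which bonds are gone on the product side? C8-C2 breaks and C9-C3 breaks, and the bridge of C2 and C3 leaves as one molecule, ethene, in which C3-C2 rises to a double bond. Does any pair of atoms that stood apart in the reactant end up bonded? No. The other product is a single six-membered ring, drawn as a benzene ring, a dinitrile with its two cyano groups on adjacent carbons and the ethyl group beside them.

Both levels are run on one set of geometries, from B3LYP-D3(BJ)/def2-SVP; electronic energies in the gas phase are used throughout; reaction energies are differences between the separate, relaxed molecules of the two sides. The reaction energy of this step is -7.9 kcal/mol at B3LYP/def2-SVP, 0.6 kcal/mol at B3LYP-D3(BJ)/def2-SVP; the shift is +8.5 kcal/mol; the reaction energy's sign turns between the two levels. In this class, with 149 steps counted, the shift has its median at +8.0 kcal/mol; +7.2 kcal/mol to +9.4 kcal/mol holds eight of ten; this step, one of those counted, lies inside that span. For a further step of this class, the class's rule gives that step's reaction energy at B3LYP-D3(BJ)/def2-SVP as the one at B3LYP/def2-SVP plus 8.0 kcal/mol, with a margin of 1.4 kcal/mol, as far as that span reaches from the median; the margin is on the shift between the two levels alone, not on how accurate either level is. This step by the rule: -7.9 kcal/mol plus 8.0 kcal/mol comes to 0.1 kcal/mol; the value computed at B3LYP-D3(BJ)/def2-SVP is 0.6 kcal/mol; the two values lie 0.5 kcal/mol apart, inside the margin.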